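`CC(C)[C:4](C)=[C:7]=O.C[CH:5]=[O:3]>>CC(C)[C@@:4]1(C)[C:7](=O)[O:3][C@@H:5]1C`

`CC(C)[C:4](C)=[C:7]=O.COC[CH:5]=[O:3]>>COC[C@@H:5]1[C@@:4](C)(C(C)C)[C:7](=O)[O:3]1`

One class holds both reactions shown: taken from left to right as drawn, either one is a [2+2] cycloaddition of a ketene with a carbonyl compound to a beta-lactone.

One group separates the two reactions: C5 bears a methyl group in the methyl member and a methoxymethyl group in the methoxymethyl member. On the left-hand side of each stands the same ketene, whose C4 carries a methyl and an isopropyl group and is joined by a double bond to C7. Beside it stands an aldehyde, whose C5 carries one hydrogen and is joined by a double bond to O3. On the right-hand side of each stands one molecule, a beta-lactone, with a four-membered ring that runs C4, C5, O3, C7 and back to C4. Two bonds stand there that the left-hand side lacks: C4-C5 forms and C7-O3 forms, each linking ketene to aldehyde. C4-C7 drops to a single bond, and C5-O3 drops to a single bond. The changed group stands directly on C5 on both sides: on the carbonyl carbon of the aldehyde at the left, and on a ring carbon bonded to O3 and C4 at the right. In the methoxymethyl member its methylene end is the atom bonded to C5, and the ether oxygen is attached to that methylene.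

What is compared throughout is the electronic reaction energy in the gas phase; at neither level is a structure relaxed again: reactants and products stand as optimised at B3LYP-D3(BJ)/def2-SVP; one definition serves both members: right-hand side less left-hand side, taken between the separate, relaxed molecules of the two sides; which member has the lower, that is the more negative, reaction energy is said only for differences above 1.0 kcal/mol.

For the reaction energy at B3LYP/def2-SVP the calculation returns -28.2 kcal/mol for the methyl member and -29.3 kcal/mol for the methoxymethyl member, so that the methoxymethyl member lies 1.1 kcal/mol lower.

The reaction energies at B3LYP-D3(BJ)/def2-SVP are -34.8 kcal/mol (the methyl member) and -36.4 kcal/mol (the methoxymethyl member); the two differ by 1.6 kcal/mol, with the methoxymethyl member the lower.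

The difference, the methoxymethyl member's reaction energy less the methyl member's, is what a formal exchange would cost or give: the methoxymethyl member's reaction forwards together with the methyl member's backwards.

Putting B3LYP-D3(BJ)/def2-SVP in place of B3LYP/def2-SVP shifts the methyl member's reaction energy by -6.6 kcal/mol and the methoxymethyl member's by -7.1 kcal/mol; the difference was -1.1 kcal/mol and becomes -1.6 kcal/mol: a change of 0.5 kcal/mol.

From 357 reactions of this class 461 pairs were formed and counted: the median sizes are 5.4 kcal/mol for the shift of a reaction energy and 0.9 kcal/mol for the change of a difference; in eight pairs out of ten the change stays at 1.5 kcal/mol or less; ranking is possible at B3LYP/def2-SVP for 396 pairs: at B3LYP-D3(BJ)/def2-SVP the ranking comes out the same in 379, opposite in none, too close to call in 17; this pair is part of that count.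

If the pair is a new one of this class, the difference at B3LYP/def2-SVP serves as the estimate at B3LYP-D3(BJ)/def2-SVP, to within 1.5 kcal/mol eight times out of ten; the lower member stays the lower in 379 of 396 pairs that can be ranked; single reaction energies are shifted at least twice as much, 5.4 kcal/mol against 0.9 kcal/mol in the median; the counts compare one setting with the other and give no verdict on either level.

In this pair the difference changes by 0.5 kcal/mol, within the rule's 1.5 kcal/mol; the methoxymethyl member stays the lower member, at B3LYP/def2-SVP and at B3LYP-D3(BJ)/def2-SVP.

How often such an estimate holds was counted on some computed cases of the class; for further cases it may hold less often.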